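`C[C@H:6]([C:1](CC#N)=[O:7])[Si:8](C)(C)C>>C/[CH:6]=[C:1](\CC#N)[O:7][Si:8](C)(C)C`

`CO[C:1](=[O:7])[C@H:6](C)[Si:8](C)(C)C>>CO/[C:1]([O:7][Si:8](C)(C)C)=[CH:6]\C`

Read from left to right, both reactions drawn here are of one class: each is a 1,3-shift of a silyl group from carbon to oxygen.

In both reactions the migrating unit is the same trimethylsilyl group, Si8 with its three methyl groups, and the reacting frame is the same: C6 carries Si8, a methyl group and one hydrogen, and it is bonded to the carbonyl carbon C1, whose oxygen is O7. In each reaction Si8-O7 forms and Si8-C6 breaks, while C1-O7 drops to a single bond and C6-C1 rises to a double bond.

The cyanomethyl member starts from an alpha-silyl ketone, in which C1 bears a methylene carbon that carries a cyano group. The methoxy member starts from an alpha-silyl ester, in which C1 bears the oxygen of a methoxy group. This substituent on C1 is the one group changed from member to member. It stands on the atom joined to both C6 and O7, the two atoms between which silicon passes, and C1 itself keeps its three neighbours throughout. The product of the cyanomethyl member is a silyl enol ether, that of the methoxy member a silyl ketene acetal, and in each C6 is an alkene carbon bearing its methyl group and hydrogen.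

Both members' barriers are counted from the reactant at its lowest located minimum; no lower barrier is named where the two lie within 1.0 kcal/mol; one set of geometries, from B3LYP-D3(BJ)/def2-SVP, serves both levels; every barrier below is an electronic energy in the gas phase.

For the cyanomethyl member the barrier at B3LYP-D3(BJ)/def2-SVP is 34.9 kcal/mol, for the methoxy member it is 38.6 kcal/mol: the cyanomethyl member has the lower barrier, by 3.7 kcal/mol.

The cyanomethyl member comes to a barrier of 31.9 kcal/mol at ωB97M-V/def2-TZVP, the methoxy member to one of 35.2 kcal/mol, a gap of 3.3 kcal/mol with the cyanomethyl member as the lower.

From B3LYP-D3(BJ)/def2-SVP to ωB97M-V/def2-TZVP the cyanomethyl member's barrier moves by -3.0 kcal/mol and the methoxy member's by -3.4 kcal/mol; with its sign, as the methoxy member's barrier less the cyanomethyl member's, the gap reads +3.7 kcal/mol and then +3.3 kcal/mol: a move of 0.4 kcal/mol.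

Over 196 counted pairs, made of 185 reactions of this class, a gap moves by 0.4 kcal/mol in the median where a barrier moves by 3.4 kcal/mol (sizes alone), and by 0.8 kcal/mol or less in eight pairs of ten; the order that is called at B3LYP-D3(BJ)/def2-SVP, in 127 pairs, stands at ωB97M-V/def2-TZVP in 117, is turned round in none and is too close to call in 10; the count takes in this pair too.

Should a further pair of this class come up, the gap at B3LYP-D3(BJ)/def2-SVP stands for the gap at ωB97M-V/def2-TZVP, give or take 0.8 kcal/mol in eight cases of ten; the barriers themselves move at least twice as far: 3.4 kcal/mol in the median against 0.4 kcal/mol; what is counted is what the change of level does to a pair's gap, not the error of either level.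

This pair's gap moves by 0.4 kcal/mol, within the allowance of 0.8 kcal/mol; the order of the two holds, with the cyanomethyl member the lower at B3LYP-D3(BJ)/def2-SVP as at ωB97M-V/def2-TZVP.

How often such an estimate holds was counted on some computed cases of the class; for further cases it may hold less often.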